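Student: If I quote a barrier for the ring closure of `C/N=[C:8](\[NH2:7])[C:1]#[N:5]`, how much does that number depend on the level at which it was obtained?

Tutor: Let us begin with the bonds themselves. N7-C1 forms and C8-N5 forms, while C8-N7 breaks. Here is the whole step with its labels: `C/N=[C:8](/[C:1]#[N:5])[NH2:7]>>C/N=[c:8]1/[n:5][c:1]1[NH2:7]`. In the reactant `C/N=[C:8](/[C:1]#[N:5])[NH2:7]`, the carbon C8 carries three things: the methylimino nitrogen, the amino nitrogen N7 and the cyano carbon C1, which in turn is bonded to N5. In the product `C/N=[c:8]1/[n:5][c:1]1[NH2:7]`, the amino group stands on C1, and N5 is bonded to both C1 and C8, so a three-membered ring of C8, N5 and C1 has closed. The amino group has moved from one carbon to its neighbour, and the nitrogen end of the cyano group has swung round to take the place that was left on C8. At the saddle point the reacting atoms C1, N5, N7 and C8 form a ring of four atoms.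

The saddle point and the minima on both sides of it were optimised at B3LYP-D3(BJ)/def2-SVP. Every other level enters as a single point on those geometries. That leaves your question in three parts. How high is the barrier at each level? What does the dispersion term contribute? By how much does the number move when we go to each of the two levels with the other basis set?

Before any energy, a word on conventions: what follows is electronic energy at B3LYP-D3(BJ)/def2-SVP in the gas phase wherever nothing else is named, with each barrier counted from the minimum at the reactant end of the path.

Now the barriers, one level after another. The calculation gives the following result: on the geometries optimised at B3LYP-D3(BJ)/def2-SVP, the saddle point's and those of the minima on both sides, the barrier in electronic energy above the minimum at the reactant end of the path in the gas phase comes to 81.9 kcal/mol at B3LYP-D3(BJ)/def2-SVP, 81.3 kcal/mol at B3LYP/def2-SVP, 84.9 kcal/mol at M06-2X/def2-TZVP and 84.5 kcal/mol at ωB97M-V/def2-TZVP.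

The reaction energies deserve a paragraph of their own. At the geometry's own level the calculation gives a reaction energy in electronic energy between the minima at the two ends of the path at B3LYP-D3(BJ)/def2-SVP in the gas phase that comes to 31.8 kcal/mol. With the dispersion term left out it gives a reaction energy in electronic energy between the minima at the two ends of the path at B3LYP/def2-SVP//B3LYP-D3(BJ)/def2-SVP in the gas phase that comes to 31.0 kcal/mol. Next the calculation gives a reaction energy in electronic energy between the minima at the two ends of the path at M06-2X/def2-TZVP//B3LYP-D3(BJ)/def2-SVP in the gas phase that comes to 30.5 kcal/mol. The fourth level yields a reaction energy in electronic energy between the minima at the two ends of the path at ωB97M-V/def2-TZVP//B3LYP-D3(BJ)/def2-SVP in the gas phase that comes to 32.7 kcal/mol.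

Then the shifts of the barrier against the geometry's own level, in the same order. As for the dispersion term, at B3LYP-D3(BJ)/def2-SVP, in electronic energy, the D3(BJ) dispersion term moves the barrier, counted from the minimum at the reactant end of the path, by 0.6 kcal/mol, which counts as about the same. For the next level, in electronic energy in the gas phase, the change from B3LYP-D3(BJ)/def2-SVP to M06-2X/def2-TZVP//B3LYP-D3(BJ)/def2-SVP raises the barrier, counted from the minimum at the reactant end of the path, by 3.0 kcal/mol. And for the remaining one, in electronic energy in the gas phase, the change from B3LYP-D3(BJ)/def2-SVP to ωB97M-V/def2-TZVP//B3LYP-D3(BJ)/def2-SVP raises the barrier, counted from the minimum at the reactant end of the path, by 2.6 kcal/mol.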